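I start with the groups on the metal: `[Rh+2:4]<-1<-2<-3<-4([O:5]C(C)=[O:3])(<-[c]5(C)[c]4(C)[c]1(C)[c-]3([c]25C)C)<-[n:2]1c(-c2cc3c(nc(cc3)O)c([cH:6]2)O)cccc1>>[Rh+2:4]<-1<-2<-3<-45(<-[O:5]=C(C)[OH:3])(<-[n:2]6ccccc6-c6cc7ccc(nc7c([c:6]65)O)O)<-[c]5(C)[c]1(C)[c-]4(C)[c]3([c]25C)C`. At the start Rh4 bears pentamethylcyclopentadienyl and acetate. Pyridine nitrogen N2 sits on Rh4 as well. The acetate holds Rh4 through O5, and O3 is its other oxygen. C6 carries H6 on the fused arene, and a hydroxyl sits on the neighbouring ring carbon. In kind, the step is a metalation of an aromatic carbon by rhodium, with the proton passed to a bound carboxylate. In the drawing Rh4-C6 and H6-O3 form while C6-H6 breaks. The drawing leaves it out, but at the start C6 is in contact with Rh4. The start is the form with one arm of the carboxylate free, and the cost of getting there from the chelate is left out. At the end, O5 is still on Rh4, now as the carbonyl oxygen of an acid that carries the former H6 on O3. The energies and geometries were produced by OrbMol v2 (a neural network potential).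

The forecaster saw the drawing, the type of step and a note on the start, and no number. It reasoned that O3 could swing toward H6 and that, with C6 already touching the metal, much of the cost of bringing the arene in had been paid. It took the cationic rhodium as electrophilic, drawing electron density from an arene enriched by the neighbouring hydroxyl and the fused ring while the carboxylate pulled off the proton. It weighed that against the hydroxyl crowding the pocket near the methylated ring and the new chelate forcing the two aromatic rings toward planarity, and it settled on a moderate barrier rather than a free transfer. It placed the saddle point late in metal-carbon bonding, with the new bond almost finished and the proton roughly shared between C6 and O3. For the whole step it set the new bonds from metal to aryl carbon and from oxygen to hydrogen against the lost metal-carboxylate bond and the lost aromatic bond from carbon to hydrogen, and it judged that these almost cancelled, leaving a step just downhill.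

Now I open the calculation and follow the metal first. Rh4-C6 goes from 2.51 Å through 2.20 Å in the transition structure to 2.04 Å. The guess of 2.17 Å for Rh4-C6 at the saddle point ended up 0.03 Å too short. I turn to the proton. C6-H6 is 1.10 Å in the reactant form and 1.30 Å in the transition structure. On C6-H6 in the transition state the forecaster offered 1.36 Å, which is 0.06 Å too long. At the saddle point H6-O3 is 1.35 Å, in the product form 0.99 Å. The angle C6-H6-O3 measures 170° at the saddle. Next I check what holds the metal in place. Rh4-O5 moves from 2.04 Å through 2.09 Å in the transition structure to 2.17 Å. In the reactant form Rh4-N2 is 2.11 Å, at the transition state 2.10 Å, in the product form 2.10 Å. The new ring contains Rh4, N2 and C6. At the saddle point the angle N2-Rh4-C6 is 76°, in the product form 78°. The angle O5-Rh4-C6 measures 99° at the saddle point.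

I come to the energies. The complex holds a single positive charge, and the counterion was left out. OrbMol v2 was fitted to ωB97M-V/def2-TZVPD, and a small network trained at this level on similar steps corrected the electronic energies. Zero-point energy is not part of the electronic energies, and a hydrogen moves in this step. Energies are gas-phase electronic energy, counted from the starting minimum. I read an activation barrier of 5.3 kcal/mol. One initial conformer underlies the barrier. On the barrier the forecaster gave 11.0 kcal/mol, which is 5.7 kcal/mol too high. The step ends 9.9 kcal/mol below its start. The product form faces a return barrier of 15.2 kcal/mol. The guess for the end minus the start, -1.0 kcal/mol, came out 8.9 kcal/mol too high.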